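The bonds to be made and broken carry their atom labels in the reaction as drawn, `C[N+:7](C)(C)[N-:4][C:8](=[O:6])[c:2]1cccc(Cl)c1>>C[N:7](C)C.Clc1ccc[c:2]([N:4]=[C:8]=[O:6])c1`. The step drawn here, read from left to right, is a Curtius-type rearrangement of an N-acyl aminimide, the carbon group passing from the acyl carbon to nitrogen as the tertiary amine leaves.

The starting molecule is neutral overall and carries two formal charges on neighbouring atoms. N7 bears the positive charge and three methyl groups, and N4 bears the negative charge. N4 is also bonded to the carbonyl carbon C8, which has a double bond to O6 and a single bond to the ring carbon C2. The ring is a benzene ring with a chlorine atom meta to C2. Two drawn bonds break and one forms: N4-N7 breaks, C2-C8 breaks, and C2-N4 forms. One molecule gives two. N7 leaves as neutral trimethylamine, bearing its three methyl groups. In the aryl isocyanate, N4 is bonded to the ring at C2, and C8-N4 rises to a double bond. C8 now bears two double bonds, one to N4 and one to O6, and no atom of this product carries a formal charge.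

In the steps of this class one molecule passes through the saddle point; either barrier is a height above the reactant at its lowest located minimum; energies, harmonic frequencies and geometries are from B3LYP-D3(BJ)/def2-SVP, gas phase. The zero-point energy is the vibrational energy left at absolute zero; the saddle point's share less the starting point's is added to the electronic barrier. The electronic barrier of this step, 36.1 kcal/mol, becomes 32.0 kcal/mol with zero-point energy: the correction amounts to -4.1 kcal/mol. Four in five of 33 counted steps of the class show a correction from -4.2 kcal/mol to -3.9 kcal/mol, median -4.0 kcal/mol; this step's correction lies inside that range. The rule to carry over: electronic barrier less 4.0 kcal/mol gives the barrier with zero-point energy, within 0.2 kcal/mol for at least four in five counted steps. On this step the rule predicts 32.1 kcal/mol, the calculation finds 32.0 kcal/mol, 0.1 kcal/mol away, inside the margin.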